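`CC(=O)[N-:7][N+:6](C)=[CH2:8].C[CH:3]=[CH2:5]`

Two bonds have to be made here: C8-C5 forms and N7-C3 forms. No bond breaks outright. In the drawn structures C8-N6 drops to a single bond, and C5-C3 drops to a single bond as well.

The partners are `C=[N+](C)[N-]C(C)=O` and propene, `C=CC`. In the labelled drawing `CC(=O)[N-:7][N+:6](C)=[CH2:8]`, N7 bears the formal negative charge and the acetyl group, N6 bears the formal positive charge and a methyl group, and C8 is the methylene end. In `C[CH:3]=[CH2:5]`, C5 is the methylene end and C3 bears the methyl group. The methylene carbons join each other, and N7 bonds to the methyl-bearing carbon. The product `CC(=O)[N:7]1[C@H:3](C)[CH2:5][CH2:8][N:6]1C` is a five-membered ring made of N7, N6, C8, C5 and C3, with a stereocentre at C3. The saddle point located for this pairing has the exo shape.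

What does a synthetic chemist want to know from such a result? How high is the climb to that saddle point, and how does the number depend on the level used to evaluate it? The saddle point and the minima on both sides were optimised at B3LYP-D3(BJ)/def2-SVP; all other levels are single points on those structures. A word on bookkeeping: barriers are counted from the separated molecules; unless something else is named they are given in electronic energy, in the gas phase, at B3LYP-D3(BJ)/def2-SVP.

At the level of the geometries the calculation finds a barrier of 5.7 kcal/mol in electronic energy above the separated molecules at B3LYP-D3(BJ)/def2-SVP in the gas phase. The ring closure comes with a reaction energy in electronic energy between the separate, relaxed molecules of the two sides at B3LYP-D3(BJ)/def2-SVP in the gas phase that comes to -49.0 kcal/mol.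

Now keep the method's name and exchange the basis set. This yields a barrier of 5.7 kcal/mol in electronic energy above the separated molecules at B3LYP-D3(BJ)/6-31G(d)//B3LYP-D3(BJ)/def2-SVP in the gas phase. As for the shift, set against B3LYP-D3(BJ)/def2-SVP, B3LYP-D3(BJ)/6-31G(d)//B3LYP-D3(BJ)/def2-SVP moves the barrier, counted from the separated molecules, by 0.1 kcal/mol, which counts as about the same, both in electronic energy in the gas phase. The accompanying value for the ring closure is a reaction energy in electronic energy between the separate, relaxed molecules of the two sides at B3LYP-D3(BJ)/6-31G(d)//B3LYP-D3(BJ)/def2-SVP in the gas phase that comes to -49.2 kcal/mol.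

Next come the two levels with the other method name. One of them returns a barrier of 9.9 kcal/mol in electronic energy above the separated molecules at ωB97X-D/6-311+G(d,p)//B3LYP-D3(BJ)/def2-SVP in the gas phase. For the shift, set against B3LYP-D3(BJ)/def2-SVP, ωB97X-D/6-311+G(d,p)//B3LYP-D3(BJ)/def2-SVP raises the barrier, counted from the separated molecules, by 4.2 kcal/mol, both in electronic energy in the gas phase. Beside it stands a reaction energy in electronic energy between the separate, relaxed molecules of the two sides at ωB97X-D/6-311+G(d,p)//B3LYP-D3(BJ)/def2-SVP in the gas phase that comes to -52.0 kcal/mol.

The remaining level has a barrier of 11.4 kcal/mol in electronic energy above the separated molecules at ωB97X-D/def2-TZVP//B3LYP-D3(BJ)/def2-SVP in the gas phase. With it goes a reaction energy in electronic energy between the separate, relaxed molecules of the two sides at ωB97X-D/def2-TZVP//B3LYP-D3(BJ)/def2-SVP in the gas phase that comes to -50.3 kcal/mol. Here, set against B3LYP-D3(BJ)/def2-SVP, ωB97X-D/def2-TZVP//B3LYP-D3(BJ)/def2-SVP raises the barrier, counted from the separated molecules, by 5.6 kcal/mol, both in electronic energy in the gas phase.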